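Look first at the groups beside the metal in this step: `[Rh+2:2]<-1<-2<-3<-4(<-[n:3]5n(c(c6ccsc6c5-c5scc[cH:5]5)=O)N)([O:6]C(C)=[O:4])<-[c]5([c]4([c-]1(C)[c]2(C)[c]53C)C)C>>[Rh+2:2]<-1<-2<-3<-4<-5([c:5]6ccsc6-c6c7sccc7c(n([n:3]65)N)=O)(<-[O:6]=C([OH:4])C)<-[c]5(C)[c-]4(C)[c]3([c]1(C)[c]52C)C` The ligands on Rh2 at the start include pentamethylcyclopentadienyl and acetate. A neural network potential named OrbMol v2 produced both geometries and energies. A further neighbour of Rh2 is N3, a nitrogen in the organic partner. Its ring has six members: N3 is bonded to a second ring nitrogen, which carries an amino group, and the ring also holds a carbonyl group and a fused thiophene. The carbon next to N3 carries another thiophene, and on that outer thiophene C5 holds H5. The acetate sits on Rh2 through O6, while O4 stands free.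

Which atoms move? By the drawing, Rh2-C5 and H5-O4 form, and C5-H5 breaks. What happens here is a metalation of an aromatic carbon by rhodium, with the proton passed to a bound carboxylate. In the final form, a new five-membered ring runs through Rh2, N3 and C5, the former H5 sits on O4, and the resulting acetic acid stays on Rh2 through O6.

Now for what the drawing leaves open. What is the total charge? The whole is a singly charged cation, treated without a counterion. And what about the acetate, held by O6 alone? Opening the carboxylate chelate comes before this step and is not in the barrier.

Next, take the shape at the three points, starting with the new bond to the metal. At the transition state Rh2-C5 comes to 2.22 Å; it is 2.73 Å before the step and 2.05 Å after the step. Now follow the moving atom. C5-H5 goes from 1.09 Å before the step to 1.35 Å at the saddle point. At the transition state H5-O4 is 1.29 Å, after the step 0.99 Å. What angle does it make on its way across? The angle C5-H5-O4 measures 168° at the saddle point. What happens to the oxygen on the metal? Rh2-O6 comes to 2.12 Å at the saddle, against 2.07 Å before the step and 2.19 Å after the step. How does the new ring look at the metal? At the transition state the angle N3-Rh2-C5 is 77°, after the step 77°. Turn finally to the acetate side. The angle O6-Rh2-C5 measures 99° at the saddle.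

Now you can turn to the energies. OrbMol v2 aims to copy ωB97M-V/def2-TZVPD; a small network taught at this level on like steps corrected the electronic energies. Zero-point energy is missing from the electronic energies, and a hydrogen moves in this step. Gas-phase electronic energy is meant, measured from the starting minimum. The step asks for a climb of 10.9 kcal/mol to the saddle point. One starting conformer underlies the barrier. Counted from the start, the final form is 1.9 kcal/mol lower, and from there you face a barrier that comes to 12.8 kcal/mol for the way back.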